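`[Pd+:4]<-1([C@H:3]([CH2:6]c2c([nH]c(C(=O)/C=C/c3cc(OC)c(cc3)OC)c2)Cl)C(OC)=O)<-[P:2](c2ccccc2)(c2ccccc2)CCC[P:1]1(c1ccccc1)c1ccccc1`

The organic partner is an alkyl chain held on palladium through C3, the carbon that carries a methyl ester. C3 is bonded to C6, which carries H6, a second hydrogen and a pyrrole ring. That ring has a chlorine on the carbon beside its nitrogen, and on the nitrogen's other side a ketone, from which an alkene runs to a phenyl ring with two methoxy groups on neighbouring carbons. The step reads:

`[Pd+:4]<-1([C@H:3]([CH2:6]c2c([nH]c(C(=O)/C=C/c3cc(OC)c(cc3)OC)c2)Cl)C(OC)=O)<-[P:2](c2ccccc2)(c2ccccc2)CCC[P:1]1(c1ccccc1)c1ccccc1>>[PdH+:4]<-1<-2(<-[CH:6](=[CH:3]2C(OC)=O)c2c(Cl)[nH]c(c2)C(/C=C/c2cc(c(cc2)OC)OC)=O)<-[P:1](c2ccccc2)(CCC[P:2]1(c1ccccc1)c1ccccc1)c1ccccc1`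

As drawn, the step is a beta-hydride elimination at cationic palladium. An arrow shows a ligand atom that lends electrons to the metal, and neighbouring carbons with arrows are held side-on as one unit. Behind the coordinates and energies stands a neural network potential named OrbMol v2.

Now read the metal. In the starting complex Pd4 holds bis(diphenylphosphino)propane. Its P1 and P2 are joined by a chain of three carbons, each phosphorus carries two phenyl rings, and both form a chelate ring with Pd4. This is one step of the cycle, from a complex taken as formed. By the drawing, Pd4-H6 forms, and C6-H6 breaks; C6 joins Pd4 as part of the bound alkene. The ester stays on C3, the pyrrole stays on C6, and the ketone, its alkene and the methoxy-bearing ring stay as drawn. In the final drawing Pd4 carries the former H6, C3, C6, P1 and P2.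

What does the starting drawing leave out? At the start H6 and C6 are held by Pd4 in an agostic contact, which the drawing leaves out. Which atoms face each other across the metal? At the start C3 stands across Pd4 from P1, at the end the former H6 from P2, and no rearranged form was examined. How do the ester and the pyrrole lie on the new alkene? The bound alkene ends with its two groups on opposite sides of the double bond. What charge does the system carry? The system bears a single positive charge in all, and the counterion was left out.

Follow the moving hydrogen first. C6-H6 passes from 1.16 Å in the starting form to 1.71 Å at the top of the barrier. At the top of the barrier Pd4-H6 is 1.59 Å, in the final form 1.56 Å. At the top of the barrier the angle P1-Pd4-H6 is 87°, in the final form 76°.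

Then take the carbons on the metal. In the starting form Pd4-C6 is 2.34 Å, at the top of the barrier 2.26 Å. In the starting form Pd4-C3 is 2.05 Å, at the top of the barrier 2.17 Å, in the final form 2.31 Å. C3-C6 moves from 1.51 Å through 1.41 Å at the top of the barrier to 1.37 Å.

The phosphorus atoms come last. Pd4-P2 is 2.24 Å in the starting form, 2.32 Å at the top of the barrier and 2.36 Å in the final form. Pd4-P1 runs from 2.34 Å in the starting form to 2.29 Å at the top of the barrier and to 2.25 Å in the final form.

Two remarks on the energies come before their values. OrbMol v2 was fitted to ωB97M-V/def2-TZVPD; a small network taught at that level on like steps corrected the electronic energies. Electronic energies include no zero-point energy, and a hydrogen moves in this step. Barriers count from the starting form, in gas-phase electronic energy, unless noted.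

This step has an activation barrier of 6.7 kcal/mol in electronic energy. The path began from one initial conformer. The end lies 4.5 kcal/mol above the start in electronic energy. The calculation also gives 5.8 kcal/mol as the free energy of activation at 298 K and one atmosphere (Grimme's treatment of low modes). In free energy at 298 K, the end minus the start is 4.3 kcal/mol. The correction enters the electronic energy only, and the thermal terms are the potential's own. In one direction, forward or back, the barrier lies near the method's error.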